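A: Begin with what the forecaster could see. It had the drawn structures, the list of bonds that change, the method and the medium. It had no number from the calculation.

B: And the structures themselves?

A: The reactant is `COC(=O)CC(N)C(=O)O`, the products are `COC1(O)CC1N` and `O=C=O`. With labels the step is `CO[C:1](C[CH:5](N)[C:8](=O)[OH:9])=[O:4]>>CO[C:1]1([OH:4])C[CH:5]1N.O=[C:8]=[O:9]`. C5 carries the amino group and the carboxyl carbon C8. One methylene group stands between C5 and the ester carbon C1.

B: Then C5-C1 forms, and the ring that closes has three carbon atoms.

A: Yes. C5-C8 breaks, and carbon dioxide leaves. The acid proton moves across: O9-H9 breaks and O4-H9 forms. The reacting atoms H9, O9, C8, C5, C1 and O4 make a ring of six atoms at the transition state.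

B: How did the forecaster get from that to a barrier?

A: The forecaster reasoned that C5 must reach across a very short chain while its link to C8 is only partly broken. It thought that neither the amino group nor the methoxy group would rescue the step. The forecaster judged that the product would lie above the reactant, and it expected a very high barrier for that reason.

B: And the look of the transition state?

A: The forecaster argued that an energetically costly product should pull the transition state toward the product side. It expected the new carbon-carbon contact to be already fairly short. It expected the proton to be past the midpoint of its transfer to O4.

B: Now the calculation. What are the distances at the saddle point?

A: The calculation gives 2.03 Å for C5-C1 and 1.01 Å for O4-H9 and 2.12 Å for C5-C8 and 1.67 Å for O9-H9 at the transition state. For reference, the same two forming bonds end as C5-C1 at 1.50 Å at the product end of the path and O4-H9 at 0.97 Å.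

B: How far have the bonds changed, counted by bond order?

A: A convention is needed here: bond orders are Wiberg bond orders in the IAO basis and charges are IAO charges, at B3LYP-D3(BJ)/def2-SVP. On that scale O4-H9 has covered 84% of the way to its product bond order at the transition state, and O9-H9 has covered 83% of the way to its product bond order. For the carbon skeleton, C5-C1 has covered 35% of the way to its product bond order, and C5-C8 has covered 61% of the way to its product bond order.

B: And averaged?

A: According to the calculation, the four forming and breaking bonds have made 66% of their change in bond order on average.

B: Which motion carries the system over the top?

A: The saddle point has a single imaginary frequency of 362i cm-1. In that mode, of the stretching of the four forming and breaking bonds in the imaginary mode, C5-C8 makes up 43%, and of the stretching of the four forming and breaking bonds in the imaginary mode, O9-H9 makes up 37%.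

B: What of the sequence along the path?

A: The calculation finds that the path runs in one stage. Within it, along the path O4-H9 changes before C5-C1.

B: Now the energies. What is the convention?

A: It is this: what follows is electronic energy at M06-2X/def2-TZVP on geometries from B3LYP-D3(BJ)/def2-SVP in the gas phase wherever nothing else is named, with each barrier counted from the minimum at the reactant end of the path. The calculation gives a barrier of 62.9 kcal/mol in electronic energy above the minimum at the reactant end of the path at M06-2X/def2-TZVP//B3LYP-D3(BJ)/def2-SVP in the gas phase. Across the step it gives a reaction energy of 21.7 kcal/mol in electronic energy between the minima at the two ends of the path at M06-2X/def2-TZVP//B3LYP-D3(BJ)/def2-SVP in the gas phase.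

B: Then the verdicts, item by item. The barrier?

A: On the barrier: the blind forecast of 58.0 kcal/mol for the barrier in electronic energy above the minimum at the reactant end of the path at M06-2X/def2-TZVP//B3LYP-D3(BJ)/def2-SVP in the gas phase came out 4.9 kcal/mol too low.

B: The place of the transition state on the path?

A: On that point: the blind forecast that the transition state would be late holds: the transition state is late.

B: The carbon-carbon distance?

A: For C5-C1: the blind forecast of 2.05 Å for C5-C1 at the transition state came out 0.02 Å too long, which counts as a hit.

B: And the proton?

A: For O4-H9: the forecast of 1.25 Å for O4-H9 came out 0.24 Å too long.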